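How high is the barrier when a hydrogen on cobalt moves onto an alkene held by the same metal? The drawing sets out the step. `[CoH:5]<-1(<-[P:3](c2ccccc2)(c2ccccc2)c2ccccc2)(<-[CH2:1]=[CH:6]1CN(c1ccncc1)n1cccc1)(<-[C-:4]#[O+])<-[C-]#[O+]>>[Co:5](<-[C-]#[O+])(<-[P:3](c1ccccc1)(c1ccccc1)c1ccccc1)([CH2:1][CH2:6]CN(n1cccc1)c1ccncc1)<-[C-:4]#[O+]`. The drawing shows an insertion of an alkene into a cobalt-hydrogen bond that gives the linear alkyl. The ligands of Co5 at the start include triphenylphosphine and two carbon monoxide ligands. Co5 also holds H5 and the alkene C1-C6, and C6 carries an aminomethyl branch that ends in a pyridine ring and a pyrrole ring. OrbMol v2 (a neural network potential) gave energies and structures; OrbMol v2 imitates ωB97M-V/def2-TZVPD, and a small network trained at that level on like steps corrected both geometries and energies. C6-H5 forms, and Co5-H5 and Co5-C6 pass into an agostic contact. The drawing leaves it out, but at the end H5 and C6 are still held by Co5, an agostic contact. The alkene starts lined up with the bond from Co5 to H5. At the start P3 stands opposite H5 on Co5, and at the end it still stands opposite H5.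

The forecaster saw the drawing, the kind of step, the method and a note on the starting form, but no number. The forecaster read the start as a crowded, electron-rich metal centre. It reasoned that the alkene needed little rotation, which left the cost mainly in bending H5 toward C6, and that hydrogen moved easily on its spherical orbital, and it judged the barrier low. It expected the phosphine to push electron density toward H5, while the bulky branch on C6 added a little cost. It judged the pyridine and pyrrole rings too remote to act except through bulk and weak polar effects. It reasoned that the new carbon-hydrogen and metal-carbon bonds largely repaid the lost alkene donation, that the agostic contact and relief around the phosphine recovered a little more, and it expected the end to lie slightly uphill. For the saddle point the forecaster expected an agostic structure, with Co5-H5 only modestly stretched and C6-H5 still long, the transfer finishing afterwards as the contact relaxed.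

The scale is gas-phase electronic energy, from the starting form. The computation yields a barrier of 2.4 kcal/mol and 4.2 kcal/mol for the reverse step. The barrier belongs to a single initial conformer. Counted from the start, the final form is 1.8 kcal/mol lower. For the barrier the guess was 9.0 kcal/mol, 6.6 kcal/mol too high. For the end minus the start the forecast came to 2.0 kcal/mol, 3.8 kcal/mol too high. At the saddle point Co5-H5 measures 1.49 Å; it is 1.47 Å at the start and 1.66 Å at the end. For Co5-H5 at the saddle point the guess stood at 1.56 Å, 0.07 Å too long. C6-H5 passes from 1.64 Å at the transition state to 1.22 Å at the end. The forecast of 1.62 Å for C6-H5 at the saddle point came out 0.02 Å too short. Co5-C6 goes from 2.24 Å at the start to 2.14 Å at the saddle point and to 2.16 Å at the end. At the start C6-C1 is 1.36 Å, at the transition state 1.40 Å, at the end 1.47 Å. Co5-C1 is 2.07 Å at the saddle point and 1.96 Å at the end. The angle Co5-H5-C6 is 86° in the transition state. Co5-P3 is 2.20 Å at the start, 2.17 Å in the transition state and 2.14 Å at the end. Co5-C4 is 1.75 Å at the start, 1.78 Å at the saddle point and 1.81 Å at the end. One barrier of the step, forward or back, lies near the error of the method. Zero-point energy is not part of the electronic energies, and a hydrogen moves in this step. The complex was treated as a singlet at all three points. One arrangement of the ligands was computed. Just this one step of the cycle was calculated. No other reactive group of the molecule was examined. The calculation did not choose which carbon ends on cobalt; the drawing set it.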